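A: Take `CC(=O)OCc1ccc([CH2:9][c:4]2[n:1][o:3][c:5](=O)[o:8]2)cc1>>CC(=O)OCc1ccc([CH2:9][N:1]=[C:4]=[O:8])cc1.O=[C:5]=[O:3]`. C9-N1 forms, while C9-C4, N1-O3 and C5-O8 break.
B: Walk me round the ring on the left side.
A: It has N1 bonded to C4 and O3, O3 bonded to C5, C5 bonded to O8, and O8 bonded to C4. C5 also carries the exocyclic carbonyl oxygen, and C4 carries the methylene carbon C9, which links the ring to the benzene ring.
B: Now the right side.
A: There C9 is bonded to N1, and N1, C4 and O8 form a chain with a double bond on each side of C4, in `CC(=O)OCc1ccc([CH2:9][N:1]=[C:4]=[O:8])cc1`. C5 and O3 stand in `O=[C:5]=[O:3]`, with the former carbonyl oxygen. C4-O8 rises to a double bond, and O3-C5 rises to a double bond. The ester group on the benzene ring is drawn alike on both sides.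
B: Name the step.
A: The step drawn here, read from left to right, is a loss of carbon dioxide from a dioxazolone to an isocyanate (the Lossen type).
B: Then the conventions for the path.
A: By bond order is meant the Wiberg bond order in the IAO basis. Unless something else is named, an energy here is an electronic energy at B3LYP-D3(BJ)/def2-SVP in the gas phase, and a barrier is counted from the minimum at the reactant end of the path.
B: Look at the ring bonds C5-O8 and N1-O3, and at C9-C4 and C9-N1.
A: 1% into the stretch of the path in which the bonds change, the electronic energy at B3LYP-D3(BJ)/def2-SVP in the gas phase stands at 6.8 kcal/mol above the minimum at the reactant end of the path; C9-N1 is 2.42 Å long (bond order 0.01), C9-C4 is 1.52 Å long (0.99), N1-O3 is 1.46 Å long (0.94), C5-O8 is 1.54 Å long (0.81).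
B: Where does the transition state lie?
A: The transition state lies at 36% of the stretch of the path in which the bonds change. Judged by how far the bond changes have come, the transition state is central.
B: How high is it?
A: The climb comes out as a barrier of 37.5 kcal/mol in electronic energy above the minimum at the reactant end of the path at B3LYP-D3(BJ)/def2-SVP in the gas phase. The calculation also gives a barrier of 42.0 kcal/mol in electronic energy above the minimum at the reactant end of the path at ωB97M-V/def2-TZVP//B3LYP-D3(BJ)/def2-SVP in the gas phase.
B: How do C9-N1, C9-C4, N1-O3 and C5-O8 stand there?
A: 36% into the stretch of the path in which the bonds change, the electronic energy at B3LYP-D3(BJ)/def2-SVP in the gas phase stands at 37.5 kcal/mol above the minimum at the reactant end of the path; C9-N1 is 2.23 Å long (bond order 0.13), C9-C4 is 1.58 Å long (0.80), N1-O3 is 1.93 Å long (0.35), C5-O8 is 2.16 Å long (0.18).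
B: Which bond has come further at the transition state, C5-O8 or C9-N1?
A: At the transition state, C5-O8 is further along than C9-N1.
B: And N1-O3 against C9-C4?
A: At the transition state, C9-C4 is less advanced than N1-O3.
B: Do the bonds change together or one after the other?
A: Along the path C5-O8 changes before C9-N1, and along the path C9-C4 lags behind N1-O3. C5-O8 is half changed at 17% of the stretch of the path in which the bonds change, and C9-N1 is half changed at 66% of that stretch. The path runs in one stage.
B: Now C9-C4 and C9-N1 again.
A: 51% into the stretch of the path in which the bonds change, the electronic energy at B3LYP-D3(BJ)/def2-SVP in the gas phase stands at 31.4 kcal/mol above the minimum at the reactant end of the path; C9-N1 is 2.10 Å long (bond order 0.30), C9-C4 is 1.68 Å long (0.59), N1-O3 is 2.17 Å long (0.10), C5-O8 is 2.35 Å long (0.07). The point at 51% of that stretch is not the path's end: its energy stands 78.2 kcal/mol above the minimum at the product end of the path. The step carries a -46.8 kcal/mol reaction energy in electronic energy between the minima at the two ends of the path at B3LYP-D3(BJ)/def2-SVP in the gas phase.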